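`C=C/[CH:5]=[N+:2](\C)[CH2-:8].OC[C:1]#[CH:7]>>C=C[C@@H:5]1[N:2](C)[CH2:8][C:1](CO)=[CH:7]1`

`C=C/[CH:5]=[N+:2](\C)[CH2-:8].CO[C:1]#[CH:7]>>C=C[C@@H:5]1[N:2](C)[CH2:8][C:1](OC)=[CH:7]1`

The pair shown is made of two reactions of a single class: each time, from left to right as drawn, a 1,3-dipolar cycloaddition of an azomethine ylide to an alkyne.

Same in both: the left-hand side holds the identical ylide. In it C5 is double-bonded to N2, N2 carries a positive charge and a methyl group and is bonded to C8, and C8 is a methylene end with the negative charge; C5 also carries a vinyl group. Beside it stands a terminal alkyne, with the triple bond C1-C7 and a hydrogen on C7. The right-hand side of each reaction is one neutral molecule with a ring of five atoms: C5, N2, C8, C1, C7. New on the right, for both members: C5-C7 forms and C8-C1 forms, two new bonds. No bond between two atoms is lost outright, but C5-N2 drops to a single bond, and the triple bond C7-C1 is a double bond in the ring. The formal charges on N2 and C8 are gone. The one changed group sits on C1 on each side, directly on an atom whose bonds change. In the hydroxymethyl member, C1 carries a methylene carbon bearing a hydroxyl group, which puts the oxygen one carbon away from C1. In the methoxy member, C1 carries the oxygen itself, and the methyl group is on that oxygen.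

Both reaction energies are defined alike: the difference between the separate, relaxed molecules of the two sides, with the left-hand side subtracted; reaction energies are ranked with their signs, the more negative being the lower, and not ranked at 1.0 kcal/mol or less apart; gas phase and electronic energy are common to the four reaction energies; the structures of reactants and products were optimised once, at B3LYP-D3(BJ)/def2-SVP, and both levels use them. The reaction energies at B3LYP-D3(BJ)/def2-SVP are -79.6 kcal/mol (the hydroxymethyl member) and -87.9 kcal/mol (the methoxy member); the methoxy member's reaction energy is the lower of the two, by 8.3 kcal/mol. The hydroxymethyl member's reaction energy at ωB97M-V/def2-TZVP amounts to -84.9 kcal/mol, the methoxy member's to -94.4 kcal/mol: a difference of 9.5 kcal/mol, and the methoxy member lies lower. Subtracting the hydroxymethyl member's reaction energy from the methoxy member's gives the energy of a formal exchange: the methoxy member's reaction forwards, the hydroxymethyl member's backwards. The hydroxymethyl member's reaction energy shifts by -5.3 kcal/mol between B3LYP-D3(BJ)/def2-SVP and ωB97M-V/def2-TZVP; the methoxy member's shifts by -6.5 kcal/mol; with its sign, the difference is -8.3 kcal/mol before and -9.5 kcal/mol after the change, 1.2 kcal/mol apart. The count for this class covers 876 pairs built from 582 reactions: one reaction energy shifts by 3.6 kcal/mol and a pair's difference by 0.9 kcal/mol (median sizes); in eight pairs out of ten the difference changes by 2.0 kcal/mol at most; for the 763 pairs that can be ranked at B3LYP-D3(BJ)/def2-SVP, the ranking at ωB97M-V/def2-TZVP is the same in 737, reversed in 1 and too close to call in 25; this pair was itself counted for the class. For a pair of the class that was not counted, take the difference at ωB97M-V/def2-TZVP to be its value at B3LYP-D3(BJ)/def2-SVP: within 2.0 kcal/mol of that value eight times out of ten; the lower member stays the lower in 737 of 763 pairs that can be ranked; a difference changes by 0.9 kcal/mol in the median, a reaction energy on its own shifts by 3.6 kcal/mol: at least twice as much; agreement between the two settings is counted; the accuracy of either level is a separate matter. For this pair the rule is off by 1.2 kcal/mol, a miss within the 2.0 kcal/mol that covers eight pairs in ten; the methoxy member stays the lower member, at B3LYP-D3(BJ)/def2-SVP and at ωB97M-V/def2-TZVP.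

How often such an estimate holds was counted on some computed cases of the class; for further cases it may hold less often.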